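Notes to self on `C[C@]1(c2ccccc2F)CC(=O)O1`, labelled `C[C@:7]1(c2ccccc2F)[CH2:4][C:3](=O)[O:5]1`. Start with what sits where. The molecule holds a four-membered ring made of C7, C4, C3 and O5. C7 is a stereocentre that carries a methyl group and a fluorophenyl group, with the fluorine on the ring carbon next to the point of attachment. C4 is a plain methylene. C3 is a carbonyl carbon, with its exocyclic oxygen, and it is bonded to both C4 and O5. O5 bridges C3 and C7.

The step written out is `C[C@:7]1(c2ccccc2F)[CH2:4][C:3](=O)[O:5]1>>C[C:7](c1ccccc1F)=[O:5].O=[C:3]=[CH2:4]`. The ring comes apart into two molecules, the ketone `C[C:7](=[O:5])c1ccccc1F` and the ketene `[CH2:4]=[C:3]=O`. C4-C7 breaks and O5-C3 breaks. C4-C3 rises to a double bond and C7-O5 rises to a double bond. The methyl and the fluorophenyl group stay on C7 and end up as the two arms of the new ketone, while the methylene and the old carbonyl leave as one unit.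

Questions I want answered. How high is the saddle point for this ring opening above the starting lactone? And how firmly is that height fixed once the geometries are frozen and only the method for the energy is swapped?

Convention before any number: what follows is electronic energy at ωB97M-V/def2-TZVP on geometries from B3LYP-D3(BJ)/def2-SVP in the gas phase wherever nothing else is named, with each barrier counted from the reactant at its lowest located minimum.

For the height under that convention, the calculation finds a barrier of 55.5 kcal/mol in electronic energy above the reactant at its lowest located minimum at ωB97M-V/def2-TZVP//B3LYP-D3(BJ)/def2-SVP in the gas phase.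

Now the same stationary points with other methods for the energy. Side by side, with the saddle point and the minima on both sides kept as optimised at B3LYP-D3(BJ)/def2-SVP, the barrier in electronic energy above the reactant at its lowest located minimum in the gas phase comes to 48.7 kcal/mol at B3LYP-D3(BJ)/def2-SVP, 49.8 kcal/mol at B3LYP/6-31G(d), 56.6 kcal/mol at ωB97X-D/6-311+G(d,p), 56.2 kcal/mol at ωB97X-D/def2-TZVP and 55.5 kcal/mol at ωB97M-V/def2-TZVP.

Next, the shifts against the method that produced the geometries, one at a time. For the Pople-type basis, in electronic energy in the gas phase, the change from B3LYP-D3(BJ)/def2-SVP to ωB97X-D/6-311+G(d,p)//B3LYP-D3(BJ)/def2-SVP raises the barrier, counted from the reactant at its lowest located minimum, by 7.8 kcal/mol.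

For the same functional with the other basis, in electronic energy in the gas phase, the change from B3LYP-D3(BJ)/def2-SVP to ωB97X-D/def2-TZVP//B3LYP-D3(BJ)/def2-SVP raises the barrier, counted from the reactant at its lowest located minimum, by 7.5 kcal/mol.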